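The forecaster thought at once of two double bonds laid across each other to close a ring of four atoms. The forecaster reasoned that such a closure would go only if one new bond ran well ahead of the other. The structures as drawn show what has to happen. `C[C:3](O)=[O:8].N[CH:2]=[CH2:1]>>C[C@:3]1(O)[O:8][C@H:2](N)[CH2:1]1` is the whole change. C3-C1 forms and O8-C2 forms. The product `C[C@@:3]1(O)[CH2:1][C@@H:2](N)[O:8]1` is a ring of four atoms that holds one oxygen, with the amino group on C2 and the methyl and hydroxyl groups on C3. On the names, partner A is `[CH2:1]=[CH:2]N`, which bears C1 and C2, and partner B is `C[C:3](=[O:8])O`, which bears C3 and O8.

Which of the two new bonds would run ahead? The forecaster reasoned that the amino group on C2 pushes electron density onto C1. It reasoned that C1 would therefore be the attacking end. The forecaster held that C3 would be the site attacked, and it thought that the hydroxyl group on C3 would blunt that site somewhat. The carbon-carbon contact was expected to be a partly made single bond at the saddle point. The oxygen-carbon contact was expected to remain long there. The forecaster pictured positive character building on C2 and negative character building on O8 until the oxygen would swing in to close the ring.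

How high would the climb be? The forecaster argued that two neutral molecules going to a small ring should meet a high climb. It reasoned that separated charge would find no support from any surroundings, and it thought that the hydroxyl group would take away some of the push behind the attack. The forecaster held that the amino group should help the attack, and it expected the closure by oxygen to be easy once the carbon-carbon bond was made.

Where on the path would the saddle point lie? The forecaster judged that one bond would be advanced and the other still distant. The forecaster concluded that the saddle point should count as central.

What does the geometry of the saddle point look like? The calculation gives lengths of 1.68 Å for C3-C1 and 2.36 Å for O8-C2 at the transition state. For reference, the calculation gives a C3-C1 distance of 1.54 Å at the product end of the path and an O8-C2 distance of 1.47 Å.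

How far has each bond changed? A word on the measures: the bond orders are of Wiberg's kind, in the IAO basis and the charges are IAO charges, at B3LYP-D3(BJ)/def2-SVP. The calculation gives a bond order of 0.71 for C3-C1 at the transition state and a bond order of 0.12 for O8-C2. As shares of the whole change, C3-C1 stands at 73% of its change in bond order, and O8-C2 stands at 14% of its change in bond order. As for the sequence, along the path O8-C2 lags behind C3-C1, and the path has a single stage.

Where does the charge go? By the calculation, partner A has given up 0.58 e of charge at the transition state. On the oxygen the calculation gives O8 with a charge of -0.47 e at the reactant end of the path and then O8 with a charge of -0.73 e at the transition state. On the carbon that bears the amino group it gives C2 with a charge of -0.01 e at the reactant end of the path and then C2 with a charge of 0.20 e at the transition state.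

What do the frontier orbitals of the two molecules say about the direction of that flow? By the calculation, the gap from the HOMO of partner B to the LUMO of partner A at B3LYP-D3(BJ)/def2-SVP, 8.8 eV, is larger than the gap from the HOMO of partner A to the LUMO of partner B at B3LYP-D3(BJ)/def2-SVP, 5.7 eV.

How high is the climb? On the convention, energies are given in electronic energy at ωB97M-V/def2-TZVP//B3LYP-D3(BJ)/def2-SVP in the gas phase, unless something else is named, and a barrier is counted from the separated molecules. The calculation gives a barrier of 38.9 kcal/mol in electronic energy above the separated molecules at ωB97M-V/def2-TZVP//B3LYP-D3(BJ)/def2-SVP in the gas phase.

Now the guesses, one at a time. On the carbon-carbon contact, the blind forecast of 2.05 Å for C3-C1 at the transition state came out 0.37 Å too long. On the oxygen-carbon contact, the forecast of 2.45 Å for O8-C2 came out 0.09 Å too long, which counts as a hit. On the height, the blind forecast of 33.0 kcal/mol for the barrier in electronic energy above the separated molecules at ωB97M-V/def2-TZVP//B3LYP-D3(BJ)/def2-SVP in the gas phase came out 5.9 kcal/mol too low. On the place of the saddle point along the path, the blind forecast that the transition state would be central holds: this is a central transition state.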